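`N#C[C:5]#[N+:9][O-:4].N#C[C:8]1=[CH:6]CCC1=O>>N#C[C:5]1=[N:9][O:4][C@@H:6]2CCC(=O)[C@:8]12C#N`

`N#C[C:5]#[N+:9][O-:4].C[C:8]1=[CH:6]CCC1=O>>C[C@:8]12C(=O)CC[C@H:6]1[O:4][N:9]=[C:5]2C#N`

As drawn, from left to right, either reaction is a 1,3-dipolar cycloaddition of a nitrile oxide to an alkene.

The cyano member has a cyano group on C8 where the methyl member has a methyl group, and that is the single change between the two drawings. Both members start from one nitrile oxide: C5 carries a cyano group of its own and is triply bonded to N9, N9 bears the positive charge and is bonded to O4, and O4 bears the negative charge. The other molecule in each member is a cyclopentenone, a five-membered ring holding a ketone and the double bond C8-C6. C8 is bonded to the carbonyl carbon, and C6 carries a hydrogen. In both members two bonds form, C5-C8 and O4-C6, and no bond breaks as drawn. C8-C6 drops to a single bond, and C5-N9, triple in the nitrile oxide, is drawn double in the product. The changed group stands directly on C8, an alkene carbon that takes a new bond. Each product has a new five-membered ring of C5, N9, O4, C6 and C8, fused to the carbon ring through C6-C8. In it C8 is bonded to C5, C6, the carbonyl carbon and the cyano or methyl group.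

Which barrier is the lower is said only for gaps over 1.0 kcal/mol; all barriers here are electronic energies from one level, B3LYP-D3(BJ)/def2-SVP; one set of geometries, from the gas phase, serves both media; both members' barriers are counted from the separated molecules.

The cyano member comes to a barrier of 12.2 kcal/mol in the gas phase, the methyl member to one of 10.4 kcal/mol; the gap is 1.8 kcal/mol, and the lower barrier is the methyl member's.

For the cyano member the barrier in a conductor-like polarizable continuum model of acetonitrile is 13.6 kcal/mol, for the methyl member it is 10.9 kcal/mol; the methyl member's is the lower by 2.7 kcal/mol.

From the gas phase to the conductor-like model of acetonitrile the cyano member's barrier moves by +1.4 kcal/mol and the methyl member's by +0.5 kcal/mol; the gap, the methyl member's barrier less the cyano member's, goes from -1.8 kcal/mol to -2.7 kcal/mol: a move of 0.9 kcal/mol.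

With 781 pairs of 884 reactions of this class counted, the median size of a barrier's move is 1.6 kcal/mol, that of a gap's move 0.3 kcal/mol; 0.7 kcal/mol or less is the move of eight gaps in ten; counted over the 445 pairs whose gap is called in the gas phase: the same order in the conductor-like model of acetonitrile in 388, the other order in 1, too close to call in 56; this pair is among those counted.

For a further pair of this class, take the gap in the gas phase as the estimate of the gap in the conductor-like model of acetonitrile, usually to within 0.7 kcal/mol; a single barrier is another matter: its median move, 1.6 kcal/mol, is at least twice the gap's, 0.3 kcal/mol; these numbers are on the change of medium alone, not on how true the continuum model is.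

The gap of this pair moves by 0.9 kcal/mol, which lies beyond the 0.7 kcal/mol that covers eight cases of ten; the pair's order holds: the methyl member has the lower barrier in the gas phase and in the conductor-like model of acetonitrile.

How often such an estimate holds was counted on some computed cases of the class; for further cases it may hold less often.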